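`C[C:3](=O)[OH:2].N[C:8](O)=[CH2:6]>>C[C:3](=O)[CH2:6][C:8](N)(O)[OH:2]` is the first reaction, and `C[C:1]([C:12]#[C:14]N)=[CH2:11].[H][H]>>C[C:1](=[C:12]=[CH:14]N)[CH3:11]` is the second reaction. Which barrier stands higher in free energy, that of acetic acid adding to the amino enol or that of dihydrogen adding across the amino enyne?

The first reaction starts from acetic acid, `C[C:3](=O)[OH:2]`, and an enol that carries an amino group, `[CH2:6]=[C:8](N)O`. In the acid, the carboxyl carbon C3 bears a methyl group, a carbonyl oxygen and the hydroxyl oxygen O2. In the enol, the methylene carbon C6 is double-bonded to C8, and C8 bears an amino group and a hydroxyl group. The drawing asks for three changes of connection. The C3-O2 bond breaks, which takes the hydroxyl oxygen off the carboxyl carbon. The O2-C8 bond forms, which puts that same oxygen on the enol carbon. The C3-C6 bond forms, which joins the carboxyl carbon to the methylene carbon. C8-C6 drops to a single bond. The reacting atoms C3, O2, C8 and C6 form a ring of four atoms at the transition state. O2 is drawn with its hydrogen on both sides of the arrow, and C6 is drawn with two hydrogens on both sides. The product is `C[C:3](=O)[CH2:6][C:8](N)(O)[OH:2]`. Its C3 is now a ketone carbon, bonded to the methyl group, the carbonyl oxygen and C6. Its C8 is a saturated carbon bearing the amino group and two hydroxyl groups, one of them through O2. What is there at the end that was not there at the start is a chain of four carbons with a ketone group in it; the carboxyl group and the enol double bond are gone.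

The second reaction starts from `[CH2:11]=[C:1](C)[C:12]#[C:14]N` and dihydrogen, `[H][H]`. The carbon chain of the organic reactant begins at the methylene carbon C11, which is double-bonded to C1. C1 bears a methyl group and is single-bonded to C12. C12 is triple-bonded to C14, and C14 bears an amino group. The Ha-Hb bond breaks. The C11-Hb bond forms at the methylene end of the chain, and the C14-Ha bond forms at the amino end. Along the chain, C11-C1 drops to a single bond, C1-C12 rises to a double bond, and C14-C12 drops to a double bond. The reacting atoms C11, C1, C12, C14, Ha and Hb form a ring of six atoms at the transition state. The product is the allene `C[C:1]([CH3:11])=[C:12]=[CH:14]N`. Its C1 bears two methyl groups, one of them built from C11, and C1, C12 and C14 stand in a row joined by two double bonds. Its C14 bears the amino group and Ha. The carbon atoms keep their sequence along the chain; the double and triple bonds of the reactant have given way to the cumulated pair.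

In each reaction two bonds form and one bond breaks, each product is an open chain, and each amino group stays on its carbon, which is an atom at one of the new bonds. The bond that breaks joins carbon to oxygen in the first reaction and hydrogen to hydrogen in the second. Oxygen stands at the changing bonds of the first reaction, and the second reaction holds no oxygen at all. A new chain appears in the first reaction, whereas the second reaction caps the ends of a chain already present.

Across the two reactions as drawn, in the second reaction a hydrogen is among the atoms whose bonds form or break, in the first reaction none is; both start from two molecules and end as one; the two are paired because their electronic barriers lie within 5.0 kcal/mol, their heavy atoms within three, they share no molecule and are not of one class. The drawing of the second reaction places its new bonds to hydrogen at the two ends of the reacting chain, C11-Hb at one and C14-Ha at the other.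

Each barrier is counted from the separated molecules; all stand at ωB97M-V/def2-TZVP on geometries from B3LYP-D3(BJ)/def2-SVP in the gas phase. A frequency calculation at B3LYP-D3(BJ)/def2-SVP gives the zero-point and thermal terms; the temperature is 298.15 K. For the first reaction, in kcal/mol: 40.2 in electronic energy, 41.2 with zero-point energy, 40.3 as an enthalpy, 54.4 as a free energy (harmonic, 1 atm), 52.5 as a free energy (low modes after Grimme, 1 M). For the second reaction, in kcal/mol: 39.5 in electronic energy, 42.5 with zero-point energy, 40.2 as an enthalpy, 50.0 as a free energy (harmonic, 1 atm), 48.1 as a free energy (low modes after Grimme, 1 M). Moving the standard state from 1 atm to 1 M lowers both free-energy barriers by 1.9 kcal/mol at 298.15 K (RT ln 24.46): in each reaction two molecules become one saddle point. What is left of the last step once the standard state is set aside, 0.0 in the first reaction and 0.0 kcal/mol in the second, is the low modes' treatment after Grimme.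

The two barriers, within 1.0 kcal/mol of each other in electronic energy, lie 4.4 kcal/mol apart in free energy (low modes after Grimme, 1 M), the first reaction's the higher. Zero-point energy gives -2.0, the step to enthalpy +1.4, the step to free energy +4.3 and the last step 0.0 kcal/mol to the first reaction's barrier less the second's: in sum +3.7 kcal/mol, from +0.7 kcal/mol in electronic energy to +4.4 kcal/mol in free energy (low modes after Grimme, 1 M); a plus raises the first reaction's barrier against the second's. No other step moves the gap as far as the step to free energy does; that step leads in 42 of every 100 pairs of this kind (a hydrogen at the changing bonds in one reaction alone; both from two molecules to one) chosen as this one is, computed alike, in which one step leads at all; the step to free energy and zero-point energy pull against each other. From enthalpy to free energy (harmonic, 1 atm) the first reaction's barrier shifts by +14.1 and the second reaction's by +9.8 kcal/mol; 4.3 kcal/mol lies between the two steps, and the higher one is the first reaction's. Of the first reaction's step of +14.1 kcal/mol from enthalpy to free energy (harmonic, 1 atm), translation gives +10.8, rotation +5.8, the vibrations -2.5 kcal/mol. The second reaction: translation +8.3, rotation +1.0, vibrations +0.5 kcal/mol: together the step of +9.8 kcal/mol from enthalpy to free energy (harmonic, 1 atm). From the motion of whole molecules (translation and rotation) come 7.3 kcal/mol between the two steps, and 3.0 kcal/mol of that is taken back by the vibrations; in 82 of 100 pairs of this kind in which this step leads the larger of the two differences comes from the motion of whole molecules. In this pair the two zero-point steps stand the other way round; in 67 of 100 pairs of this kind the zero-point step is the lower where a hydrogen is among the atoms whose bonds form or break; this share is counted over all pairs of the kind, and asks only which zero-point step is the lower.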